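Look first at which groups sit on the reacting atoms in this step: `C[c:11]1[n:9][cH:2][cH:10][n:8][n:6]1.CS[C:4](C)=[CH2:7]>>CS[C@@:4]1(C)[C@:11]2(C)[N:9]=[CH:2][C@@H:10]([N:8]=[N:6]2)[CH2:7]1`. The ring of `C[c:11]1[n:9][cH:2][cH:10][n:8][n:6]1` has six members, and three of them are nitrogen atoms. C11 carries a methyl group and stands between N6 and N9. C10 carries a hydrogen and stands between C2 and N8. You can count round the ring and see that C11 and C10 stand opposite each other. Now turn to `[CH2:7]=[C:4](C)SC`. There C4 carries a methyl group and a methylthio group, while C7 is a methylene end, and C4-C7 is the double bond.

Which bonds must form? The new bonds are C11-C4 and C10-C7. In the product as drawn, C4 and C7 make a two-carbon bridge between C11 and C10. C4-C7 drops to a single bond, while N6-N8 and N9-C2 each rise to a double bond. The step drawn here, read from left to right, is a Diels-Alder reaction of an azine with an alkene.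

What would you predict from these structures alone? Let us follow a forecaster who had no numbers in hand. The forecaster reasoned that the three ring nitrogens pull electron density from the ring carbons. It reasoned that the sulfur lone pair pushes density onto C7. C7 should then act as the nucleophilic end of the alkene, and C10-C7 should develop ahead of C11-C4. C11-C4 would join two fully substituted carbons, so it should be the costlier bond to make. The forecaster pictured a single transition state with both bonds partly formed, so one stage should carry the whole change. That transition state should be central. The methyl groups on C4 and C11 should add to the cost of the second bond, and the forecaster expected that cost to show in the barrier.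

Now we go to the calculation, and you need two conventions for that. Unless something else is named, an energy here is an electronic energy at B3LYP-D3(BJ)/def2-SVP in the gas phase, and a barrier is counted from the complex of the two partners. The bond orders are of Wiberg's kind, in the IAO basis.

Does the path run in one stage or in several? The blind forecast that the path would run in one stage holds: the path runs in one stage. Where does the transition state lie? The transition state comes at 45% of the stretch of the path in which the bonds change. The blind forecast that the transition state would be central holds: judged by how far the bond changes have come, the transition state is central.

Keep your eye on the two new bonds, because those are what you follow from here on. Look at them at the transition state. At 45% of the stretch of the path in which the bonds change the electronic energy at B3LYP-D3(BJ)/def2-SVP in the gas phase is 27.2 kcal/mol above the complex of the two partners, with C11-C4 at 2.49 Å (bond order 0.23), C10-C7 at 1.91 Å (0.54).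

How high is that saddle point? The calculation gives a barrier of 27.2 kcal/mol in electronic energy above the complex of the two partners at B3LYP-D3(BJ)/def2-SVP in the gas phase. Right beside it stands a barrier of 30.7 kcal/mol in electronic energy above the complex of the two partners at ωB97M-V/def2-TZVP//B3LYP-D3(BJ)/def2-SVP in the gas phase. On the height, the blind forecast of 24.0 kcal/mol for the barrier in electronic energy above the complex of the two partners at B3LYP-D3(BJ)/def2-SVP in the gas phase lies 3.2 kcal/mol under the calculated value.

Do the two new bonds change together or one after the other? C10-C7 is further along than C11-C4 at the transition state. Along the path, C10-C7 reaches half of its change at 41% of the stretch of the path in which the bonds change, and C11-C4 reaches half of its change at 67% of that stretch. As for the sequence, the blind forecast that C10-C7 would change before C11-C4 along the path holds: along the path C10-C7 changes before C11-C4.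

What do the same two bonds look like at the close of the stretch? At 97% of the stretch of the path in which the bonds change the electronic energy at B3LYP-D3(BJ)/def2-SVP in the gas phase is 7.2 kcal/mol above the complex of the two partners, with C11-C4 at 1.80 Å (bond order 0.80), C10-C7 at 1.57 Å (0.94). The point at 97% of that stretch is not the path's end: its energy stands 7.1 kcal/mol above the minimum at the product end of the path. Overall, the step has a 0.1 kcal/mol reaction energy in electronic energy between the minima at the two ends of the path at B3LYP-D3(BJ)/def2-SVP in the gas phase. This step's reaction energy is better taken from ωB97M-V/def2-TZVP, which on the same geometries gives -6.6 kcal/mol. In electronic energy the step is therefore downhill, not uphill.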